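`C=CC[C@@H]1[C@@H]2[C@H](C[C@H]1O)C[C:3](=[O:8])[C@H]2CC=C.[FeH2:6]<-1<-2(<-[C-]#[O+])<-[NH:4](CC[P:1]2(c2ccccc2)c2ccccc2)CC[P:5]1(c1ccccc1)c1ccccc1`

The carbon monoxide, the hydride H6a, the pincer around Fe6 and the carbon skeleton of the ketone, with its allyl groups and hydroxyl group, stay in place on both sides of this step. You asked what it takes for H6b to leave the iron for the ketone carbon C3. Here is the step, an iron hydride pincer complex beside a bicyclic ketone: `C=CC[C@@H]1[C@@H]2[C@H](C[C@H]1O)C[C:3](=[O:8])[C@H]2CC=C.[FeH2:6]<-1<-2(<-[C-]#[O+])<-[NH:4](CC[P:1]2(c2ccccc2)c2ccccc2)CC[P:5]1(c1ccccc1)c1ccccc1>>C=CC[C@@H]1[C@@H]2[C@H](C[C@H]1O)C[C@H:3]([O-:8])[C@H]2CC=C.[FeH+:6]<-1<-2(<-[C-]#[O+])<-[NH:4](CC[P:5]1(c1ccccc1)c1ccccc1)CC[P:1]2(c1ccccc1)c1ccccc1`. The drawing shows a hydride transfer from iron to a carbonyl carbon, which gives an ion pair. At the start the two molecules form one complex. OrbMol v2 (a neural network potential) yielded geometries and energies. In the starting complex Fe6 carries carbon monoxide and an amine pincer with two diphenylphosphino arms. Fe6 also carries the hydrides H6a and H6b, and the pincer nitrogen N4 carries H4. C3 holds O8 in a cyclopentanone ring, fused to another ring that bears the hydroxyl group. By the drawing, C3-H6b forms, and Fe6-H6b breaks. An arrow in the drawing is a bond whose two electrons come from the ligand.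

The forecaster was given the structures, the type of step, the method and a remark on the start, and no number. The forecaster reasoned that H6a, sitting opposite H6b, left the bond from Fe6 to H6b weak and very hydridic, and that the electron-rich metal would release H6b readily, with carbon monoxide restraining it only a little. It took H4, beside the departing hydride, to be the main support in the gas phase, with a hydrogen bond to O8 catching the charge as it built. Ring strain at C3 seemed to help only slightly, while the neighbouring allyl-bearing ring carbon added a little steric cost and the phenyl groups offered dispersion contact with the substrate. From all this the forecaster judged the barrier modest, counted from a hydrogen-bonded start. Losing the carbonyl pi bond while creating separated charge looked slightly uphill, though electrostatic attraction in a tight ion pair and the new carbon-hydrogen bond seemed to limit the climb. It reasoned that a mildly uphill step put the saddle point somewhat late, even with the hydride strongly driven to leave.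

Now for what the calculation found. Look at the atoms around H6b first. C3-H6b reads 1.56 Å at the saddle, and for C3-H6b in the transition structure the forecast was 1.60 Å, 0.04 Å too long. Fe6-H6b is 1.68 Å at the saddle point, and for Fe6-H6b in the transition state the guess, 1.68 Å, equals what was computed. Then come the ketone oxygen O8 and the amine. O8-C3 is 1.26 Å at the saddle, and O8···H4 is 1.73 Å at the saddle. At the transition state N4-H4 stands at 1.04 Å. Among the bonds that stay, Fe6-H6a measures 1.51 Å in the transition state, and Fe6-P5 stands at 2.22 Å at the saddle. Bond lengths at the start and the end are left out, as too few were checked. OrbMol v2 aims to copy ωB97M-V/def2-TZVPD; a small network taught at this level on similar steps corrected its electronic energies. The complex was taken as a singlet throughout. The scale is gas-phase electronic energy, from the first minimum. Your answer: H6b crosses an 11.8 kcal/mol barrier on its way to C3. Just one starting conformer and arrangement of the partners was followed. On the barrier the forecaster gave 10.0 kcal/mol, which is 1.8 kcal/mol too low. The second minimum sits 10.3 kcal/mol above the first, and for end minus start the guess came to 4.0 kcal/mol, 6.3 kcal/mol too low. The drawing leaves it out, but at the end H6b is still held by Fe6 as well. H4 stays on N4, and at the end it holds O8 in an ion pair, and its own move was not followed. One barrier of the step, forward or back, lies near the error of the method. Zero-point energy is missing from the electronic energies, while a hydrogen moves in this step. Just this one step of the cycle was calculated.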